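The forecaster could see the two drawn structures, the list of bonds that change, the method and the medium; it could see no length, no bond order and no energy. The reactant `C[C@@:5](O)([O:4]O)[CH2:6][NH2:2]` carries on C5 a methyl group, a hydroxyl group and the hydroperoxy group bound through O4, while the neighbouring methylene carbon C6 bears the amino nitrogen N2. In the product `C[C@:5](O)([NH2:2])[CH2:6][O:4]O` the two groups have changed places. The drawn structures require four changes: C5-N2 forms, C6-O4 forms, C5-O4 breaks and C6-N2 breaks. The methyl group and the hydroxyl group stay on C5 throughout, and the reacting atoms C5, C6, N2 and O4 make up a ring of four atoms.

The forecaster pictured a single four-centre event, in which each migrating heteroatom would bridge both carbons at once. It reasoned that each migrating atom would have to give up its old bond to carbon before the new one could pay anything back. The lone pairs on nitrogen and oxygen were expected to help only slightly, and the forecaster judged that the cost of breaking two sigma bonds within so small a cycle would decide the barrier. The hydroxyl group and the outer oxygen of the hydroperoxy group were thought to be spectators. The barrier was therefore expected to lie where the forecaster placed other exchanges of two neighbouring substituents. The forecaster argued further that the exchange should be almost symmetric in the type of bonds involved, so that the transition state should sit in the middle of the path. From that symmetry it inferred that the breaking bond to nitrogen and the forming bond to oxygen at C6 would be stretched to one common partial length.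

The geometry of the optimised saddle point comes first. The bond from C6 to the departing nitrogen starts from a C6-N2 distance of 1.46 Å at the reactant end of the path, and at the saddle point the calculation finds a C6-N2 distance of 1.67 Å at the transition state. The forecast of 1.95 Å for C6-N2 was 0.28 Å too long. The bond from C6 to the arriving oxygen ends as a C6-O4 distance of 1.41 Å at the product end of the path, and the saddle point has a C6-O4 distance of 2.13 Å at the transition state. For this contact, the forecast of 1.95 Å for C6-O4 was 0.18 Å too short. The other two distances belong to C5. The optimised structure has a C5-O4 distance of 2.37 Å and a C5-N2 distance of 1.80 Å, and C5-O4 at the transition state, 2.37 Å, is longer than C6-O4, 2.13 Å.

How far has each bond come? A convention is needed here: the charges are IAO charges and the bond orders are of Wiberg's kind, in the IAO basis, at B3LYP-D3(BJ)/def2-SVP. On the breaking side, C5-O4 stands at 93% of its change in bond order at the transition state, and C6-N2 stands at 35% of its change in bond order. On the forming side, C5-N2 stands at 51% of its change in bond order, and C6-O4 stands at 21% of its change in bond order. The departing oxygen carries -0.25 e on O4 at the reactant end of the path and -0.58 e on O4 at the transition state, whereas C5 has 0.42 e on C5 at the reactant end of the path and 0.41 e on C5 at the transition state. As for the sequence, along the path C5-N2 lags behind C5-O4, and along the path the bonds change in one stage. The spread among the four bonds is condensed into a synchronicity of 0.70 at the transition state. On average the four forming and breaking bonds stand at 50% of their change in bond order at the transition state. Concerning the place of the saddle point on the path, the blind forecast that the transition state would be central holds: this is a central transition state.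

The energy remains, and it needs its own convention: unless something else is named, an energy here is an electronic energy at M06-2X/def2-TZVP on geometries from B3LYP-D3(BJ)/def2-SVP in the gas phase, and a barrier is counted from the minimum at the reactant end of the path. The two minima are separated by a 4.8 kcal/mol reaction energy in electronic energy between the minima at the two ends of the path at M06-2X/def2-TZVP//B3LYP-D3(BJ)/def2-SVP in the gas phase. The exchange through the ring of four atoms has a barrier in electronic energy above the minimum at the reactant end of the path at M06-2X/def2-TZVP//B3LYP-D3(BJ)/def2-SVP in the gas phase that comes to 87.6 kcal/mol. The blind forecast of 52.0 kcal/mol for the barrier in electronic energy above the minimum at the reactant end of the path at M06-2X/def2-TZVP//B3LYP-D3(BJ)/def2-SVP in the gas phase was 35.6 kcal/mol too low.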